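The forecaster could see the structures, the bonds that change, the level and the medium. It could see no number from the calculation. So I start where it started, with the step as drawn: `C[C:1]([CH:7]=[CH2:5])=[CH2:9].Fc1cc(F)cc(C[CH:2]=[O:3])c1>>C[C:1]1=[CH:7][CH2:5][C@@H:2](Cc2cc(F)cc(F)c2)[O:3][CH2:9]1`

As drawn, from left to right, this step is a hetero-Diels-Alder reaction of a diene with a heterodienophile.

Partner A is `[CH2:5]=[CH:7][C:1](=[CH2:9])C`, which bears C1, C5, C7 and C9, and partner B is `[O:3]=[CH:2]Cc1cc(F)cc(F)c1`, which bears C2 and O3.

I fix the atoms before anything else. The methyl group stands on C1. C1 is joined to C7 and to C9, and C7 is joined to C5. On the other side, C2 and O3 make the carbonyl group, and C2 carries a methylene group that leads to the difluorinated ring. Two bonds form: C5-C2 and C9-O3. I walk round the product and count the ring: C1, C7, C5, C2, O3, C9. That makes six atoms, with O3 among them. C1-C7 rises to a double bond. C5-C7 and C1-C9 drop to single bonds, and so does C2-O3. That much is plain reading, and I commit to it.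

Now the forecaster's reasoning. The forecaster reasoned that nothing in the structures would activate the carbonyl group strongly. It thought the difluorinated ring would sit too remote from C2 to lower the acceptor orbital more than slightly. It thought the methyl group on C1 would raise the donor orbital only a little. It argued that C9 should carry the largest coefficient and that this end would meet the oxygen in place of the more electrophilic carbon. It judged the electronic matching mediocre. It reasoned that the barrier would have to pay for that match and for bringing two molecules together.

The forecaster then turned to the geometry. It expected the bond between C5 and the electrophilic C2 to be the one made most, though it was probably mistaken in calling C5 the nucleophilic end, which in this diene is C9. It expected C9-O3 to stay well behind. It reasoned that C5-C2 well formed and C9-O3 only begun would give an intermediate degree of progress overall. The transition state should therefore be central.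

I leave the forecast there and go to the calculation, one question at a time. What does the path look like? The path runs in one stage, and the saddle point has a single imaginary frequency of 535i cm-1.

I take the carbon-carbon bond next. The optimised structure has C5-C2 at 2.03 Å at the transition state. The forecast of 2.05 Å for C5-C2 came out 0.02 Å too long, which counts as a hit.

Now the bond to oxygen. The same structure has C9-O3 at 2.08 Å. The forecast of 2.45 Å for C9-O3 came out 0.37 Å too long.

I want the end point beside these, so I note C5-C2 at 1.54 Å at the product end of the path and C9-O3 at 1.42 Å.

Lengths alone leave me short of a measure for the bonds. By bond order is meant the Wiberg bond order in the IAO basis, by charge the IAO charge, at B3LYP-D3(BJ)/def2-SVP.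

I begin with the new bonds, and the saddle point shows C5-C2 with a bond order of 0.48 at the transition state and C9-O3 with a bond order of 0.33. In the chain of partner A I read C7-C1 with a bond order of 1.38, C5-C7 with a bond order of 1.41 and C1-C9 with a bond order of 1.47. The carbonyl group stands as C2-O3 with a bond order of 1.45. C5-C2 stands at 48% of its change in bond order, and C9-O3 stands at 34% of its change in bond order. The two forming bonds have made 41% of their change in bond order on average. The blind forecast that the transition state would be central holds: this is a central transition state.

Charge comes next. Partner A has given up 0.23 e of charge at the transition state, and partner B has taken up 0.23 e of charge at the transition state. I set each atom beside itself. At the oxygen I read -0.37 e on O3 at the reactant end of the path, then -0.46 e on O3 at the transition state. At its partner I read -0.31 e on C9 at the reactant end of the path, then -0.14 e on C9 at the transition state.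

Now the energies, and I need their terms. Energies are given in free energy (harmonic, 1 atm) at ωB97M-V/def2-TZVP//B3LYP-D3(BJ)/def2-SVP in the gas phase and a barrier is counted from the separated molecules, unless something else is named.

I split the climb into its parts. The electronic distortion energy of partner B at B3LYP-D3(BJ)/def2-SVP in the gas phase, 15.2 kcal/mol, is smaller than that of partner A, 27.7 kcal/mol. The 27.7 kcal/mol of electronic energy to distort partner A, the 15.2 kcal/mol of electronic energy to distort partner B and the electronic interaction energy of -26.5 kcal/mol between them add up to the barrier of 16.4 kcal/mol in electronic energy above the separated molecules at B3LYP-D3(BJ)/def2-SVP in the gas phase.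

The two ends of the step come before the barrier itself. Between them the calculation places a reaction energy of -10.1 kcal/mol at ωB97M-V/def2-TZVP//B3LYP-D3(BJ)/def2-SVP in the gas phase, in free energy (harmonic, 1 atm), between the separate, relaxed molecules of the two sides.

One question remains: how high is the barrier, level by level? The barrier in free energy (harmonic, 1 atm) above the separated molecules in the gas phase, always with the saddle point and the minima on both sides as optimised at B3LYP-D3(BJ)/def2-SVP, comes to 33.6 kcal/mol at B3LYP-D3(BJ)/def2-SVP, 44.8 kcal/mol at B3LYP/6-31G(d), 32.3 kcal/mol at PBE0-D3(BJ)/def2-SVP, 37.3 kcal/mol at ωB97X-D/def2-SVP and 41.3 kcal/mol at ωB97M-V/def2-TZVP. The blind forecast of 34.0 kcal/mol for the barrier in free energy (harmonic, 1 atm) above the separated molecules at ωB97M-V/def2-TZVP//B3LYP-D3(BJ)/def2-SVP in the gas phase came out 7.3 kcal/mol too low.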